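`C(C[C@@H](C(O)=O)NC(=O)c1[cH:6][c:1]([n:2](-[c:7]2c3ccc(Cl)cc3nc[cH:4]2)n1)-[c:3]1[c:8]([O:11]C)ccc[cH:10]1)(C)C`

The part that moves is the benzene ring on pyrazole carbon C1, which turns about the bond C3-C1 in this molecule: `C(C[C@@H](C(O)=O)NC(=O)c1[cH:6][c:1]([n:2](-[c:7]2c3ccc(Cl)cc3nc[cH:4]2)n1)-[c:3]1[c:8]([O:11]C)ccc[cH:10]1)(C)C`. The amide on the far side of the pyrazole leads to leucine, and the quinoline ring holds a chlorine. How much energy does the turn take? The step is a turn about the bond linking two aromatic rings, by way of the flat form. Around C3-C1, N2 bears an aryl ring, C6 bears a hydrogen, C8 bears a methoxy group and C10 bears a hydrogen. The neural network potential OrbMol v2 provided both energies and geometries.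

The forecaster first looked at the chloroquinoline on N2 and judged that it could not lie flat, as its ring hydrogens pressed on the pyrazole, leaving it steeply twisted. The phenyl ring beside its face therefore could not rest coplanar, although the outward splay of a five-membered ring eased matters a little and edge-to-face contact between the two rings offered some gain. This passage looked like the easy one to the forecaster, with H10 turning toward N2 and the quinoline while O11 met H6 in a tolerable, perhaps weakly attractive contact, its methyl kept away from the pyrazole. The main cost was placed on H10 pressing against C7 and the quinoline face, with the quinoline staying perpendicular or turning further and bonds bending outward for relief. Conjugation regained in the flat form was thought to repay part of that cost, while the lost ring-to-ring contact added to it. On that balance the forecaster committed to a clear twist at the start and a modest barrier.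

Now the calculation. The twist about C3-C1 passes from about 55° through 4° at the saddle point to about 55°. The guess of 55° for the twist at the start met the computed value. At the transition state C8 faces C6 and C10 faces N2. The torsion angle C8-C3-C1-N2 measures -175° at the saddle point. On the edge where C8 faces C6, the closest contact at the transition state is O11···H6 at 2.19 Å. Where C10 passes N2, H10···C7 closes to 2.26 Å at the saddle point. The potential was trained to match ωB97M-V/def2-TZVPD. The angle C8-C3-C1 is 120° in the first minimum, 121° in the transition state and 121° in the second minimum. A turn about N2-C7 comes with the motion. The zero is the starting form, in gas-phase electronic energy. The passage has a 5.8 kcal/mol barrier. The path started from a single initial conformer. The guess for the barrier, 6.5 kcal/mol, proved 0.7 kcal/mol too high. The second minimum sits 1.0 kcal/mol above the first. From that form the ring meets a return barrier of 4.8 kcal/mol. The passage with C8 facing N2 was not computed.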